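Let us start from what stands on the board. The hydrogen member is `[CH3:1][N:5]1C[C@H:6]1CO`, the methyl member is `C[CH2:1][N:5]1C[C@H:6]1CO`. Both are three-membered rings that hold the nitrogen N5 and the ring carbon C6, and C6 carries H6 and a hydroxymethyl group in both. Outside the ring, N5 carries C1, and C1 carries H1. With labels, the reaction of the hydrogen member is `OC[C@@H:6]1C[N:5]1[CH3:1]>>OC[C:6]1=[N+:5]([CH2-:1])C1.[H][H]`. C1-H1 breaks, C6-H6 breaks, and H1-H6 forms, so dihydrogen leaves. The reacting atoms H1, C1, N5, C6 and H6 form a ring of five atoms at the transition state. The fragment that stays is drawn with a positive charge on N5 and a negative charge on C1.

What is changed? One hydrogen on C1 becomes a methyl group. The change sits directly on an atom that gives up a bond.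

From the structures alone, the forecaster reasoned that both bonds to hydrogen would be largely broken at the transition state. It reasoned that the barrier would then go with the strength of those bonds. The forecaster argued that the added methyl group should weaken C1-H1 and should stabilize the flattening C1. An alkyl group on a carbon drawn as an anion might cost something, but the forecaster thought that this cost would be small against the gain. One would therefore expect the methyl member to have the easier climb, by a small margin.

Now we need energies: what follows is electronic energy at ωB97M-V/def2-TZVP on geometries from B3LYP-D3(BJ)/def2-SVP in the gas phase wherever nothing else is named, with each barrier counted from the minimum at the reactant end of the path. The calculation gives the difference directly: the barrier in electronic energy above the minimum at the reactant end of the path at ωB97M-V/def2-TZVP//B3LYP-D3(BJ)/def2-SVP in the gas phase of the methyl member lies 1.9 kcal/mol below that of the hydrogen member. On the direction, the blind forecast that the methyl member would have the lower barrier holds: the barrier in electronic energy above the minimum at the reactant end of the path at ωB97M-V/def2-TZVP//B3LYP-D3(BJ)/def2-SVP in the gas phase for the methyl member, 90.4 kcal/mol, is lower than that for the hydrogen member, 92.3 kcal/mol. On the size, the blind forecast of 2.0 kcal/mol for the gap by which the methyl member would lie below the other, both barriers taken in electronic energy above the minimum at the reactant end of the path at ωB97M-V/def2-TZVP//B3LYP-D3(BJ)/def2-SVP in the gas phase, came out 0.1 kcal/mol too large, which counts as a hit.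

Next we look at the two transition states, and for that by bond order is meant the Wiberg bond order in the IAO basis, by charge the IAO charge, at B3LYP-D3(BJ)/def2-SVP. In the calculation, the transition state is late in both members. C1-H1 is the bond to ask about at the start, with the new group standing on C1. For the hydrogen member the calculation finds that C1-H1 and C6-H6 are about equally far along at the transition state of the hydrogen member, and that C6-H6 and H1-H6 are about equally far along at the transition state of the hydrogen member. For the other one, at the transition state of the methyl member, C6-H6 and H1-H6 are about equally far along. Setting them side by side, the calculation finds that the two members are about the same in the share of its change in bond order that H1-H6 has made, the share of its change in bond order that C1-H1 has made, the share of its change in bond order that C6-H6 has made and the charge on H6, all at the transition state.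

What differs are the charges on the other reacting atoms. We begin at the substituted carbon, where the calculation finds that the charge on C1 at the transition state of the methyl member, -0.06 e, is more positive than that at the transition state of the hydrogen member, -0.25 e. On the hydrogen that leaves it, the charge on H1 at the transition state of the hydrogen member, -0.07 e, is more positive than that at the transition state of the methyl member, -0.10 e. Across the ring, the charge on C6 at the transition state of the hydrogen member, -0.04 e, is more positive than that at the transition state of the methyl member, -0.07 e.

Where does the step end? The calculation finds that the reaction energy in electronic energy between the minima at the two ends of the path at ωB97M-V/def2-TZVP//B3LYP-D3(BJ)/def2-SVP in the gas phase for the methyl member, 78.2 kcal/mol, is lower than that for the hydrogen member, 79.7 kcal/mol.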